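Study note, one step, forecast first. The forecaster had the structures, the bonds that change, the level, the medium and the question asked, and it had no number of the calculation.

The step as drawn: `C(Oc1cc(cnc1)Cl)(=O)c1cc([c:2]([Cl:9])nc1Cl)F.c1ccc[n-:1]1>>[c:2]1(nc(Cl)c(cc1F)C(Oc1cc(Cl)cnc1)=O)-[n:1]1cccc1.[Cl-:9]`. The drawing shows an attack of an anionic nucleophile at an aromatic carbon that carries a halogen.

Reading the drawing: C2 belongs to a six-membered ring with one ring nitrogen and carries Cl9. One neighbour of C2 is that ring nitrogen, the other is the ring carbon bearing fluorine. The ester group stands on the ring carbon across from C2. The pyrrolide is a five-membered ring with the negative charge drawn on N1. C2-N1 forms and C2-Cl9 breaks. Chloride is the second product.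

The forecaster reasoned that C2 would be strongly activated by the ring nitrogen beside it and by the ester group para to it. It reasoned that the fluorine and the other ring chlorine would make the ring poorer still. The pyrrolide should be a soft and only moderately basic anion because its charge would be spread over its ring. The forecaster expected chloride to be a good leaving group, so the step should be clearly exothermic. The forecaster thought that electrostatic attraction between the two partners would take away part of the apparent reactivity. It reasoned that ring activation and the energy released should hold the barrier down.

For the geometry, the forecaster argued that chloride could not depart until the nitrogen had closed in on C2. It expected C2-Cl9 to be moderately stretched at the saddle point.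

Energy next. Barriers count from the two partners' complex, in gas-phase free energy (low modes treated after Grimme, 298 K, 1 atm). Coordinates and energies come from a neural network potential, OrbMol v2.

For this step the calculation gives a 10.7 kcal/mol barrier. The blind forecast of 10.0 kcal/mol for the barrier lies 0.7 kcal/mol under the calculated value. The step as a whole comes with a reaction energy of -29.2 kcal/mol, from start to end of the path, where the products stay together as one complex. A single arrangement and conformer of the partners was followed, and a lower one is not ruled out.

Now the bonds. Bond orders (Wiberg) and charges were taken from GFN2-xTB. The two changing bonds show a bond order of 0.29 for C2-N1 at the saddle and a bond order of 0.98 for C2-Cl9.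

Two pictures for the new bond: C2-N1 measuring 1.40 Å at the end of the path, against C2-N1 measuring 2.21 Å at the saddle. The forecast of 1.90 Å for C2-N1 is 0.31 Å shorter than the calculated value.

The bond to chloride comes next, with C2-Cl9 measuring 1.73 Å in the path's first minimum beside C2-Cl9 of length 1.74 Å at the saddle point. The forecast of 2.05 Å for C2-Cl9 is 0.31 Å longer than the calculated value. The potential imitates ωB97M-V with def2-TZVPD. To agree with DFT on steps of this kind, the energy of the saddle point was lowered by three tenths of a kcal/mol.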